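`COCC(C)(C)[C@:3]1([Cl:9])[N:5]=[N:6]1`

When C3-N5 and C3-N6 break in `COCC(C)(C)[C@:3]1([Cl:9])[N:5]=[N:6]1>>COCC(C)(C)[C:3][Cl:9].[N:5]#[N:6]`, what forms, and what barrier does the step have?

The step drawn here, read from left to right, is a loss of dinitrogen from a diazirine to a carbene.

Start with the bonds to be broken: C3-N5 and C3-N6, the two single bonds that tie the carbon to the nitrogens. No bond is drawn as forming between atoms that were apart. In the reactant `COCC(C)(C)[C:3]1([Cl:9])[N:5]=[N:6]1`, C3, N5 and N6 make up a three-membered ring, and N5 and N6 share a double bond. Neither nitrogen bears anything beyond its ring bonds. C3 has four neighbours: N5, N6, Cl9 and a quaternary carbon. That quaternary carbon carries two methyl groups and a methoxymethyl group. Once both bonds are gone, the ring is open and there are two molecules. One is `[N:5]#[N:6]`, in which N5 and N6 are joined by a triple bond and nothing else. The other is `COCC(C)(C)[C:3][Cl:9]`, in which C3 bears just Cl9 and the quaternary carbon.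

Gas phase, electronic energies, barriers from the reactant at its lowest located minimum; the geometries come from B3LYP-D3(BJ)/def2-SVP.

From B3LYP/def2-SVP to B3LYP-D3(BJ)/def2-SVP this step's barrier goes from 35.5 kcal/mol to 35.4 kcal/mol: by -0.1 kcal/mol.

The class's own record, 57 steps computed alike: a median move of -0.2 kcal/mol, eight of ten from -0.9 kcal/mol to +0.7 kcal/mol: this step lies inside that span.

A small median move, -0.2 kcal/mol: the allowance is what to mind; for a next step of this class computed alike, add the class's median to its barrier at B3LYP/def2-SVP and allow 0.9 kcal/mol either way for the barrier at B3LYP-D3(BJ)/def2-SVP: eight of ten or more of the counted steps lay inside.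

This step itself: 35.5 kcal/mol at B3LYP/def2-SVP against 35.4 kcal/mol at B3LYP-D3(BJ)/def2-SVP, 0.1 kcal/mol apart; with the median added 35.3 kcal/mol, 0.1 kcal/mol apart: within the allowance.

None of the 57 steps counted is this step.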